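Two bonds have to be made in `CCC[C:7]#[N+:3][S-:2].CC(=O)[C:4]#[CH:1]>>CCC[c:7]1[n:3][s:2][cH:1][c:4]1C(C)=O`: C7-C4 and S2-C1. None has to break outright; what the reactants give up is bond order, at C7-N3 and at C4-C1. The reactant `CCC[C:7]#[N+:3][S-:2]` is a nitrile sulfide: a propyl group stands on C7, a triple bond joins C7 to N3, and the sulfur S2 sits on N3. As drawn, N3 carries a formal positive charge and S2 a formal negative one. The reactant `[CH:1]#[C:4]C(C)=O` is a terminal alkyne: C1 bears a hydrogen, C4 bears the acetyl group, and a triple bond joins the two carbons. The two ends of this alkyne differ, so the reactants can be paired in two orientations. The labels fix the one drawn here: C7 pairs with C4, and S2 pairs with C1. This places the propyl-bearing carbon next to the acetyl-bearing carbon and leaves the hydrogen on the carbon bonded to sulfur. The product `CCC[c:7]1[n:3][s:2][cH:1][c:4]1C(C)=O` is an isothiazole, a five-membered ring with sulfur and nitrogen as neighbours. Going round its ring from sulfur, the atoms run S2, N3, C7, C4, C1 and back to S2. The nitrogen-sulfur link stays in place, no formal charge remains, and every atom of both reactants ends up in the product. The propyl and acetyl groups take no part in the bond changes as drawn. All of this happens in one reaction step, from the complex of the two reactants through one saddle point to the ring. How high is that saddle point? No structure was relaxed in a solvent: each number there rests on single points at the gas-phase geometries and is set against the gas phase; energies are electronic, at B3LYP-D3(BJ)/def2-SVP, the barrier counted from the complex of the two partners; 0.5 kcal/mol or less counts as about the same. For this step the calculation finds a barrier of 12.4 kcal/mol in the gas phase. In the conductor-like model acetonitrile lowers the barrier by 0.4 kcal/mol and toluene lowers it by 0.3 kcal/mol: both count as about the same as in the gas phase. In SMD acetonitrile lowers the barrier by 0.5 kcal/mol and toluene leaves it unchanged to the tenth of a kcal/mol: both count as about the same as in the gas phase. For each solvent the two continuum models, the conductor-like one and SMD, give barriers within 0.5 kcal/mol of each other. By charge is meant the IAO charge. The labelled atoms are, as drawn, the nitrile carbon C7, its nitrogen N3, the sulfur S2, the acetyl-bearing alkyne carbon C4 and the terminal alkyne carbon C1; C7-C4 and S2-C1 form, while C7-N3 and C4-C1, each triple as drawn in its reactant, turn into bonds of the ring. Signs aside, the labelled atoms bear about as much charge at the transition state as at the reactant end of the path. In every 100 steps computed alike whose labelled atoms bear about as much charge, signs aside, at the transition state, acetonitrile in the conductor-like model lowers the barrier in 48, raises it in 17 and leaves it about the same in 35: this step belongs to the 35 with about the same barrier; in SMD acetonitrile leaves this step's barrier about the same.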